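On sight of `[cH:7]1[c:3](ccc2[c:4]1s/c(n2C)=N\NC(=O)c1occc1)OC(F)(F)F.[CH3:8]>>S1[C:4]2[C@H:7]([C:3](OC(F)(F)F)=CC=C2N(/C1=N/NC(=O)c1ccco1)C)[CH3:8]`, the forecaster thought of the methyl radical attacking C7 and of a new carbon-carbon bond there. In kind, the step is an attack of a small carbon radical at a ring carbon of a six-membered aromatic ring. In the reactant C7 carries a hydrogen and stands between C3, which bears the trifluoromethoxy group, and C4, which bears the ring sulfur. In the product C7 carries the hydrogen and the methyl group, C4 is drawn as the radical centre, and C4-C7 and C7-C3 are drawn as single bonds.

The forecaster reasoned that the step would cost aromatic stabilization and gain a carbon-carbon bond. It concluded that the step should release energy. The forecaster expected the unpaired electron of the adduct to spread over the carbons next to C7. It reasoned that the heteroatoms on those carbons would stabilize the spin, and that the sulfur at C4 would be especially effective. The forecaster assumed that the trifluoromethoxy group would exert only small polar effects on a nearly neutral methyl radical. It judged that the flanking substituents would add a minor penalty for so small an attacker. The forecaster expected the spin stabilization to lower the barrier, with that penalty offsetting it in part. It pictured an early transition state, and such a state should have a long forming bond at C7-C8.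

How high is the step? Gas-phase electronic energy is meant, measured from the separated molecules. A neural network potential named OrbMol v2 provided both geometries and energies. The calculation yields a barrier that comes to 7.7 kcal/mol. The blind guess of 6.0 kcal/mol for the barrier turned out 1.7 kcal/mol too low. The step also carries a -19.6 kcal/mol reaction energy between the separate, relaxed molecules of the two sides. The barrier is that of one starting conformer.

Now the geometry around C7. The ring there has C4-C7 measuring 1.38 Å at the path's reactant end and C7-C3 at 1.39 Å at the path's reactant end. The optimised adduct has C4-C7 at 1.49 Å at the product end of the path, C7-C3 at 1.50 Å at the path's end and C7-C8 at 1.54 Å at the path's end. Between these two pictures stand C4-C7 at 1.40 Å at the saddle and C7-C3 at 1.41 Å at the transition state. In the same picture the new bond appears as C7-C8 at 2.20 Å in the transition structure. The forecast of 2.28 Å for C7-C8 ended up 0.08 Å too long. The potential imitates ωB97M-V/def2-TZVPD. The energy of the separated reactants was raised by four tenths of a kcal/mol, a correction fitted to DFT on similar steps.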